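Start with what sits on the reacting atoms in this reaction: `O=[C:3]1[CH:4]=[CH:1][C@:2]1(F)C1OCCO1>>O=[C:3]=[CH:4]/[CH:1]=[C:2](\F)C1OCCO1`. You can see that C2 carries a fluorine atom and a five-membered ring of three carbons and two oxygens, joined to C2 through the carbon between the two oxygens. Next to it stands C3, which carries the carbonyl oxygen. The step drawn here, read from left to right, is an electrocyclic ring opening of a cyclobutenone to a vinylketene.

What is the reactant, then? It is a four-membered ring of C1, C2, C3 and C4. C3 is the carbonyl carbon, doubly bonded to its oxygen. C4 and C1 each bear one hydrogen and share the double bond of the ring, C4-C1. C2 is the saturated ring carbon, a stereocentre, bonded to both C1 and C3. Does the five-membered ring take part? None of its bonds is among those that change, and it is drawn the same on both sides. The fluorine also stays on C2. You have one molecule on the left and one on the right, with the same atoms.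

Which bonds change? One bond breaks: C3-C2, the ring bond between the carbonyl carbon and the carbon with the fluorine, and the four-membered ring opens. What about the other three? C3-C4 rises to a double bond. C1-C2 rises to a double bond. C4-C1 drops to a single bond.

What stands on the right? It is an open chain. C3 now bears two double bonds, one to oxygen and one to C4, and C2 bears the fluorine and the five-membered ring on the new C1-C2 double bond, drawn with the fluorine cis to C4.

On geometries from B3LYP-D3(BJ)/def2-SVP throughout: electronic energies in the gas phase, with barriers from the reactant at its lowest located minimum. This step's barrier is 32.9 kcal/mol at B3LYP-D3(BJ)/def2-SVP and 36.1 kcal/mol at ωB97M-V/def2-TZVP: it moves by +3.2 kcal/mol. Eight of ten of the 578 steps of its class computed alike show a move between +2.4 kcal/mol and +4.4 kcal/mol, with a median of +3.4 kcal/mol: this step lies inside that span. For a next step of this class computed alike: add the class's median to the barrier at B3LYP-D3(BJ)/def2-SVP and allow for 1.0 kcal/mol: so near the sum came to the barrier at ωB97M-V/def2-TZVP in eight of ten or more of these steps. This step's own sum, 36.3 kcal/mol, misses its barrier at ωB97M-V/def2-TZVP by 0.2 kcal/mol: within the allowance.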